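As drawn, the nitrile ylide `[CH2-:3][N+:1]#[C:7]c1ccc([N+](=O)[O-])cc1` carries a nitrophenyl group on C7 and a bare methylene end at C3, with N1 between them. Both members share this molecule. Its partner `[CH:4]#[C:5]c1ccoc1` is a terminal alkyne in which C4 bears hydrogen and C5 bears a 3-furyl group. In `[CH:4]#[C:5]c1ccco1` the corresponding carbon C5 bears a 2-furyl group. The 3-furyl member is drawn as `O=[N+]([O-])c1ccc([C:7]#[N+:1][CH2-:3])cc1.c1cc([C:5]#[CH:4])co1>>O=[N+]([O-])c1ccc([C:7]2=[N:1][CH2:3][CH:4]=[C:5]2c2ccoc2)cc1`, and the 2-furyl member as `O=[N+]([O-])c1ccc([C:7]#[N+:1][CH2-:3])cc1.c1coc([C:5]#[CH:4])c1>>O=[N+]([O-])c1ccc([C:7]2=[N:1][CH2:3][CH:4]=[C:5]2c2ccco2)cc1`. Each forms two bonds, C7-C5 and C3-C4. The one change therefore sits on C5, an atom that gains a bond, and it lies in the attachment of the furan ring. The ring oxygen is bonded directly to the attachment carbon in the 2-furyl group. In the 3-furyl group one carbon stands between them.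

The forecaster reasoned that a 2-furyl group would conjugate strongly through its attachment point. It reasoned that such a group would spread charge onto the ring and would lower the alkyne's empty orbital more than a 3-furyl group. The forecaster argued that the 3-furyl attachment would sit off the main conjugation axis. The forecaster judged that the demands of the two rings on the incoming ylide would nearly cancel. The forecaster reasoned that the furan would stay a spectator beside the reacting alkyne carbons and that the main electronic control would lie with the nitrophenyl ylide. The forecaster concluded that the 2-furyl alkyne would have the lower barrier through better stabilization of the transition state.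

Unless something else is named, an energy here is an electronic energy at ωB97M-V/def2-TZVP on geometries from B3LYP-D3(BJ)/def2-SVP in the gas phase, and a barrier is counted from the separated molecules. The blind forecast that the 2-furyl member would have the lower barrier holds: the barrier in electronic energy above the separated molecules at ωB97M-V/def2-TZVP//B3LYP-D3(BJ)/def2-SVP in the gas phase for the 2-furyl member, 6.2 kcal/mol, is lower than that for the 3-furyl member, 8.4 kcal/mol. On the size of the difference, the blind forecast of 1.2 kcal/mol for the gap by which the 2-furyl member would lie below the other, both barriers taken in electronic energy above the separated molecules at ωB97M-V/def2-TZVP//B3LYP-D3(BJ)/def2-SVP in the gas phase, came out 1.0 kcal/mol too small, which counts as a hit. Stated from one member to the other, the barrier in electronic energy above the separated molecules at ωB97M-V/def2-TZVP//B3LYP-D3(BJ)/def2-SVP in the gas phase of the 3-furyl member lies 2.2 kcal/mol above that of the 2-furyl member.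

The furan stands on C5. The bond to ask about next is C7-C5, which closes onto that carbon: C7-C5 at the transition state of the 2-furyl member, 2.52 Å, is shorter than that bond at the transition state of the 3-furyl member, 2.58 Å. Then comes C3-C4, at the carbon that bears hydrogen: C3-C4 at the transition state of the 3-furyl member, 2.35 Å, is shorter than that bond at the transition state of the 2-furyl member, 2.40 Å. Set within one structure at a time, C3-C4 at the transition state of the 2-furyl member, 2.40 Å, is shorter than C7-C5, 2.52 Å, while C7-C5 at the transition state of the 3-furyl member, 2.58 Å, is longer than C3-C4, 2.35 Å.

The progress of each bond is the next thing to weigh, and here the bond orders are of Wiberg's kind, in the IAO basis, at B3LYP-D3(BJ)/def2-SVP. On that measure, the two members are about the same in the share of its change in bond order that C7-C5 has made and the share of its change in bond order that C3-C4 has made, all at the transition state. As for the position along the path, the transition state is early in both members. At the end of the step, the reaction energy in electronic energy between the separate, relaxed molecules of the two sides at ωB97M-V/def2-TZVP//B3LYP-D3(BJ)/def2-SVP in the gas phase for the 3-furyl member, -96.7 kcal/mol, is higher than that for the 2-furyl member, -97.9 kcal/mol. A final comparison returns to the barriers: the barrier in electronic energy above the separated molecules at B3LYP-D3(BJ)/def2-SVP in the gas phase for the 3-furyl member, 3.2 kcal/mol, is higher than that for the 2-furyl member, 2.1 kcal/mol.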